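`C[C:6]1(C)[S:9][CH:3]=[CH:7][CH:2]=[C:1]1c1ccccn1`

Two methyl groups sit on C6, and a pyridine ring sits right next door on C1: `C[C:6]1(C)[S:9][CH:3]=[CH:7][CH:2]=[C:1]1c1ccccn1>>C[C:6](C)=[C:1](c1ccccn1)/[CH:2]=[CH:7]\[CH:3]=[S:9]`. As drawn, from left to right, this step is a six-electron ring opening of a 2H-thiopyran, in which the bond from sulfur to the saturated ring carbon breaks, to an open-chain thiocarbonyl compound with a cis middle double bond. The left-hand molecule is a sulfur ring. S9 is bonded to C6 and to C3, and from C3 the ring runs through C7 and C2 to C1 and back to C6. The four bonds of C6 go to the two methyl groups, to S9 and to C1, so this carbon has no hydrogen. C1 has none either, and the pyridine ring is joined to it through the carbon next to the pyridine nitrogen. C2, C7 and C3 carry one hydrogen each, and S9 carries no group of its own. The ring double bonds are C3-C7 and C1-C2. The right-hand molecule is an open chain, with S9 at one end and the two methyl groups on C6 at the other. S9-C6 breaks, and no new connection between atoms forms. S9-C3 rises to a double bond, C6-C1 rises to a double bond, and C2-C7 rises to a double bond. C1-C2 drops to a single bond, and C7-C3 drops to a single bond. By reaction energy is meant the difference between the reactant and the product, each at its lowest located minimum; the energies are electronic, in the gas phase; the two levels differ in how the energy is computed, not in the structures: the geometries are those of B3LYP-D3(BJ)/def2-SVP. At M06-2X/def2-TZVP this step's reaction energy is 19.7 kcal/mol; at ωB97M-V/def2-TZVP it is 21.1 kcal/mol: a shift of +1.4 kcal/mol. For this class (290 counted steps), the same change of level shifts the reaction energy by +1.4 kcal/mol in the median, by +0.8 kcal/mol to +1.7 kcal/mol in eight of ten; this step is among those counted and lies inside that span. For a further step in this class, the class's rule gives that step's reaction energy at ωB97M-V/def2-TZVP as the one at M06-2X/def2-TZVP plus 1.4 kcal/mol; 0.6 kcal/mol is the margin (how far that span reaches from its median); what the margin covers is the shift's spread among the counted steps, not the error of either level. On this step 19.7 kcal/mol plus 1.4 kcal/mol gives 21.1 kcal/mol, which is the value computed at ωB97M-V/def2-TZVP to the tenth.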